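Which bonds have to be made and broken in the step `C[C:9](=[CH2:3])[N-:5][N+:4]#[C:1]c1ccccc1>>C[C:9]1=[N:5][N:4]=[C:1](c2ccccc2)[CH2:3]1`, and what does each reacting atom bear in the product?

As drawn, from left to right, this step is a 1,5-electrocyclisation of an N-vinyl nitrile imine.

One bond has to be made, C1-C3, and none has to be broken outright; every other change is a change of bond order between atoms that are already joined. C9-C3 drops to a single bond. N5-C9 rises to a double bond. C1-N4 stands as a triple bond in the reactant and as a double bond in the product. N5-N4 is drawn as a single bond on both sides of the arrow.

The reactant is an open chain of five heavy atoms, in the sequence C3, C9, N5, N4, C1, with one group on each of two chain carbons. C3 is the methylene end of a carbon-carbon double bond: it carries two hydrogens, and C9 is its one heavy neighbour. C9 carries a methyl group and is joined to C3 and N5. N5 carries no hydrogen, bears a formal negative charge and is joined to C9 and N4. N4 bears a formal positive charge and has two neighbours, N5 and C1. C1, the other end of the chain, carries a phenyl group and is joined to N4 by the triple bond. The two formal charges stand on adjacent atoms, and the molecule as a whole is neutral.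

What is new in the product is a five-membered ring closed by C1-C3, in which C3 is a methylene flanked by C1 and C9 and no atom bears a formal charge. The phenyl group stays on C1 and the methyl group on C9.

In this class one molecule passes through the saddle point; level, geometries and harmonic frequencies: B3LYP-D3(BJ)/def2-SVP; an ideal gas, 298.15 K, 1 atm; barriers count from the reactant at its lowest located minimum. Added here are the changes in zero-point energy and thermal enthalpy and the entropy term, which is minus the temperature times the change in entropy. A correction of +0.6 kcal/mol leads from 17.1 kcal/mol in electronic energy to 17.7 kcal/mol in free energy. The entropy term alone comes to +1.9 kcal/mol: a single molecule keeps its translation and nearly all its rotation on the way to the saddle point. Over 99 counted reactions of the class: a median of +0.7 kcal/mol, -0.1 kcal/mol to +1.2 kcal/mol for four in five; here it lies inside that range. What to try on a further reaction of the class: add 0.7 kcal/mol, allow a margin of 0.8 kcal/mol; at least four cases in five stayed inside that. This reaction's own sum, 17.8 kcal/mol, misses the computed 17.7 kcal/mol by 0.1 kcal/mol: inside the margin.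

How often such an estimate holds was counted on some computed cases of the class; for further cases it may hold less often.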